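Start with the ring as drawn in `C[CH:8]1[C:2](=O)[NH:1][CH:5]1N`. It has four members: N1, C2, C8 and C5. C2 is a carbonyl carbon bonded to N1, which carries a hydrogen. C8 carries a methyl group. C5 carries an amino group and sits between N1 and C8. The products are `[H]/[N:1]=[CH:5]/N` and `C[CH:8]=[C:2]=O`, so the ring is split across two opposite sides. C5-C8 breaks. N1-C2 breaks. No new bond between atoms is made. In the drawn products C8-C2 rises to a double bond, and C5-N1 rises to a double bond. The four reacting atoms are the four ring atoms themselves.

What would one expect from these groups? The forecaster reasoned that the amino group on C5 could support positive charge there once the carbon-carbon bond stretches. It pictured the other end, C8 next to the carbonyl, as taking up negative charge spread onto oxygen. The forecaster held that the amide bond has some double-bond character and would therefore be the more reluctant of the two to open. It expected a single saddle point, with the amide bond giving way only afterwards, and it judged that such a path would run in two stages. The forecaster thought that relief of the small ring and the push and pull of the substituents would ease the cost, but that cutting a carbon-carbon bond would still be expensive. The forecaster assumed that the saddle would have one bond largely gone and the rest of the ring intact, so it guessed a central transition state.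

Now the path itself, with two conventions set down beforehand. For the energies, what follows is electronic energy at B3LYP-D3(BJ)/def2-SVP in the gas phase wherever nothing else is named, with each barrier counted from the minimum at the reactant end of the path. For the bonds, by bond order is meant the Wiberg bond order in the IAO basis.

Look at the two ring bonds at the start of the stretch: at 1% of the stretch of the path in which the bonds change the electronic energy at B3LYP-D3(BJ)/def2-SVP in the gas phase is 12.1 kcal/mol above the minimum at the reactant end of the path, with C5-C8 at 1.60 Å (bond order 0.90), N1-C2 at 1.40 Å (1.10).

The next thing to ask is where the top of the climb stands and what the ring looks like there. In the calculation the transition state comes at 67% of the stretch of the path in which the bonds change. The state of the two bonds at that place is this: at 67% of the stretch of the path in which the bonds change the electronic energy at B3LYP-D3(BJ)/def2-SVP in the gas phase is 48.1 kcal/mol above the minimum at the reactant end of the path, with C5-C8 at 2.74 Å (bond order 0.16), N1-C2 at 1.64 Å (0.67). On the placement of the saddle, the blind forecast that the transition state would be central does not hold: judged by how far the bond changes have come, the transition state is late.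

How high is the top? The calculation gives a 48.1 kcal/mol barrier in electronic energy above the minimum at the reactant end of the path at B3LYP-D3(BJ)/def2-SVP in the gas phase. A second functional on the same geometries gives a 52.8 kcal/mol barrier in electronic energy above the minimum at the reactant end of the path at ωB97M-V/def2-TZVP//B3LYP-D3(BJ)/def2-SVP in the gas phase. Against the height of the path itself, the blind forecast of 44.0 kcal/mol for the barrier in electronic energy above the minimum at the reactant end of the path at B3LYP-D3(BJ)/def2-SVP in the gas phase came out 4.1 kcal/mol too low.

Then the question of sequence, which the substituents on C5 and the amide linkage raised at the outset. Each bond has its own midpoint on the path: C5-C8 is half changed at 40% of the stretch of the path in which the bonds change, while N1-C2 is half changed at 70% of that stretch. On the sequence, the blind forecast that C5-C8 would change before N1-C2 along the path holds: along the path N1-C2 lags behind C5-C8. On the form of the path as a whole, the forecast that the path would run in two stages does not hold: along the path the bonds change in one stage.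

What remains is to see how the two fragments stand at the product end of the stretch, where the distances across the former ring are the thing to read: at 99% of the stretch of the path in which the bonds change the electronic energy at B3LYP-D3(BJ)/def2-SVP in the gas phase is 33.8 kcal/mol above the minimum at the reactant end of the path, with C5-C8 at 3.11 Å (bond order 0.00), N1-C2 at 2.26 Å (0.13).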